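`C[Si](C)(C)[C:6](=[CH2:9])[CH-:5][N+:3]#[C:7]C>>C[Si](C)(C)[C:6]1=[CH:5][N:3]=[C:7](C)[CH2:9]1`

`C[C:7]#[N+:3][CH-:5][C:6](OC(F)(F)F)=[CH2:9]>>C[C:7]1=[N:3][CH:5]=[C:6](OC(F)(F)F)[CH2:9]1`

Read from left to right, both reactions drawn here are of one class: each is a 1,5-electrocyclisation of a C-vinyl nitrile ylide.

The two structures differ in one group on C6: the trimethylsilyl member carries a trimethylsilyl group there, bonded through silicon, and the trifluoromethoxy member carries a trifluoromethoxy group, bonded through oxygen. The rest of each reactant is the same open chain. A methyl group stands on C7, and C7 is triply bonded to N3, which bears a formal positive charge. N3 is bonded to C5, which bears a formal negative charge, and C5 is bonded to C6, whose double bond runs to the methylene carbon C9. In both reactions the two ends of this chain join: C7-C9 forms, and no bond breaks as drawn. C7-N3 goes from a triple to a double bond, C6-C9 drops to a single bond and C5-C6 rises to a double bond. The varied group stays on C6, which is directly bonded to C9, one end of the new bond, and is itself no end of that bond. Each product is a neutral five-membered ring of four carbon atoms and one nitrogen atom, with two double bonds. Its one ring methylene carbon is C9, which lies between C6 and C7.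

Gaps of 1.0 kcal/mol or less are left uncalled; either member's barrier starts from the reactant at its lowest located minimum; the kind of energy and the medium stay the same throughout: electronic energy, in the gas phase; the energies at both levels rest on the geometries optimised at B3LYP-D3(BJ)/def2-SVP.

At B3LYP/def2-SVP the barrier is 12.8 kcal/mol for the trimethylsilyl member and 15.5 kcal/mol for the trifluoromethoxy member; the trimethylsilyl member's is the lower by 2.7 kcal/mol.

For the trimethylsilyl member the barrier at B3LYP-D3(BJ)/def2-SVP is 13.4 kcal/mol, for the trifluoromethoxy member it is 14.0 kcal/mol; the gap, 0.6 kcal/mol, is too close to call.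

From B3LYP/def2-SVP to B3LYP-D3(BJ)/def2-SVP the trimethylsilyl member's barrier moves by +0.6 kcal/mol and the trifluoromethoxy member's by -1.5 kcal/mol; the trifluoromethoxy member's barrier less the trimethylsilyl member's makes a gap of +2.7 kcal/mol before the change and of +0.6 kcal/mol after, a move of 2.1 kcal/mol.

Across 112 counted pairs of 98 reactions in this class, a gap moves by 0.4 kcal/mol in the median where a barrier moves by 1.1 kcal/mol (sizes alone), and by 0.8 kcal/mol or less in eight pairs of ten; among the 61 pairs with a called gap at B3LYP/def2-SVP the order is the same at B3LYP-D3(BJ)/def2-SVP for 47, the other way round for none and too close to call for 14; this pair is among those counted.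

Turning to a further pair of the class, the gap at B3LYP/def2-SVP carries over to B3LYP-D3(BJ)/def2-SVP as it is, within 0.8 kcal/mol in eight cases of ten; a barrier by itself moves by 1.1 kcal/mol in the median, at least twice as far as a gap (0.4 kcal/mol); these numbers leave aside how near either level comes to the truth.

Here the gap moves by 2.1 kcal/mol and so lies beyond the 0.8 kcal/mol that eight of ten keep; the order of the two is called at B3LYP/def2-SVP and too close to call at B3LYP-D3(BJ)/def2-SVP.

How often such an estimate holds was counted on some computed cases of the class; for further cases it may hold less often.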